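The path starts at its reactant end, with every bond still as drawn on the left of `O=S(=O)(c1ccccc1)[CH:9]=[N+:1]=[N-:6].FC(F)[C:4]#[CH:8]>>O=S(=O)(c1ccccc1)[C@H:9]1[N:1]=[N:6][C:4](C(F)F)=[CH:8]1`.

The step drawn here, read from left to right, is a 1,3-dipolar cycloaddition of a diazo compound to an alkyne.

What are the two molecules at this end? One is the diazo compound `[N-:6]=[N+:1]=[CH:9]S(=O)(=O)c1ccccc1`. Its reacting chain runs C9, N1, N6: C9 is doubly bonded to N1, and N1 is doubly bonded to N6. N1 carries the formal positive charge and N6 the formal negative charge. The other molecule is the alkyne `[CH:8]#[C:4]C(F)F`, a chain of three carbons with its triple bond between C4 and C8.

What does each reacting atom bear? C9 carries one hydrogen and a phenylsulfonyl group, attached through sulfur; that sulfur also holds two doubly bonded oxygens and the phenyl ring. C8 is the open end of the alkyne and carries one hydrogen. C4 carries a difluoromethyl group, whose carbon holds two fluorines and one hydrogen. N1 is bonded to C9 and N6, and N6 has N1 as its one neighbour.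

Which new bonds are needed? Two bonds form: C9-C8 and N6-C4. The carbon with the sulfonyl group thus joins the hydrogen-bearing end of the alkyne, and the outer nitrogen joins the carbon with the difluoromethyl group. No bond breaks outright in this step.

What becomes of the bonds already present? C9-N1 drops to a single bond. C8-C4 drops to a double bond. N6-N1 is drawn as a double bond on both sides of the reaction.

What stands at the product end? The structure is `O=S(=O)(c1ccccc1)[C@@H:9]1[CH:8]=[C:4](C(F)F)[N:6]=[N:1]1`, a neutral ring of five atoms, in the order C9, N1, N6, C4, C8, and the formal charges of the diazo group are gone. C9 is now a saturated ring carbon with four different neighbours: its hydrogen, the sulfonyl group, N1 and C8. It is drawn with one defined configuration. C4 still carries the difluoromethyl group, and C8 still carries its hydrogen.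

How far a bond has come means the share that it has made of its change in Wiberg bond order between the path's two ends; energies are electronic, at B3LYP-D3(BJ)/def2-SVP, in the gas phase, counted from the complex of the two partners. This step's barrier is 16.6 kcal/mol and its reaction energy -52.1 kcal/mol. The saddle point has C9-C8 at 2.20 Å (bond order 0.31) and N6-C4 at 2.38 Å (bond order 0.22).

On the mean the two forming bonds have come 25% of their way at the saddle point; the 233 steps of its class computed alike show a median of 27%, eight of ten between 23% and 30%: this step lies inside that span. Up to a reaction energy of -44.0 kcal/mol, their median, these steps make up the more downhill half, with saddle points at a median of 25%; the other half at 28%: in this class the bonds have come less far at the saddle points of the more downhill steps; this step is of the more downhill half. Beside two other classes computed alike, from the most downhill on, each with its median reaction energy and the median of how far the bonds have come at its saddle points: this step's class, 233 steps: -44.0 kcal/mol, 27%; a cycloreversion of a primary ozonide to a carbonyl oxide and a carbonyl compound, 32 steps: -10.1 kcal/mol, 54%; a four-electron ring opening of a 1-azetine, 284 steps: -6.2 kcal/mol, 46%. A next step of this step's class has 4 points to allow for around the class's median: eight of ten or more of its steps keep within that; less far the more downhill that next step is.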